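A forecaster was shown the structures, the bonds that change, the level, the medium and the question asked, and no number of the calculation. The step as drawn is `C(=C\C(c1cccs1)=O)/[c:4]1cc(/C=C/C(NO)=O)[n:6](C)[cH:2]1.[CH3:1]>>[N:6]1(C)[C@H:2]([C:4](/C=C/C(=O)c2sccc2)C=C1/C=C/C(NO)=O)[CH3:1]`. The drawing shows an addition of a small carbon radical to a carbon of a five-membered aromatic ring. The substrate has a five-membered ring that holds N6, which carries a methyl group. C2 carries only hydrogen and is bonded to N6 and C4. C4 carries the arm that ends in the thienyl ketone, and the ring carbon on the other side of N6 carries the arm that ends in the hydroxamic acid. The new bond C2-C1 forms between C2 and the carbon of the methyl radical. C2-C4 and N6-C2 each drop to a single bond, and the product is drawn with its unpaired electron on C4.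

The forecaster reasoned that the methyl radical had little polar preference. The step should then be governed by the stability of the new radical and by the loss of the ring's aromatic character. Attack next to the ring nitrogen was thought to be the favoured mode of addition to a pyrrole. The radical at C4 should spread into the attached enone as far as the carbonyl oxygen. It should also spread through the ring double bond towards the carbon bearing the other arm, with some help from the nitrogen lone pair. The forecaster concluded that this spread should make the addition clearly exothermic and should keep the electronic barrier down. The forecaster reasoned that joining two separated species into one would cost translational and rotational entropy. New soft modes should offset part of that cost, and the free energy barrier should stand clearly above the electronic one. The forecaster expected an exothermic step of this kind to have an early transition state, with the forming C2-C1 bond long.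

The scale is gas-phase free energy (Grimme's treatment of low modes, 1 atm and 298 K), from the isolated molecules. A neural network potential named OrbMol v2 gave both geometries and energies. For the addition the calculation shows a 15.4 kcal/mol barrier; the blind forecast of 14.0 kcal/mol for the barrier ended up 1.4 kcal/mol too low. The energy balance of the whole step is a -18.8 kcal/mol reaction energy, between the isolated, relaxed molecules of both sides. The path was traced from one initial conformer.

The geometries come next. In the reactant the ring has C2-C4 at 1.38 Å in the path's first minimum and N6-C2 at 1.35 Å at the path's reactant end. The saddle point shows C2-C4 measuring 1.41 Å in the transition structure and N6-C2 at 1.36 Å in the transition state. The optimised product has C2-C4 at 1.51 Å at the path's product end, N6-C2 at 1.46 Å at the path's product end and C2-C1 at 1.53 Å in the path's last minimum. For the new bond the saddle point has C2-C1 at 2.31 Å in the transition state; the guess of 2.30 Å for C2-C1 lay 0.01 Å too short. The potential was trained to match ωB97M-V in def2-TZVPD. One shift fitted to DFT on like steps raised the energy of the separated reactants by four tenths of a kcal/mol.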